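`C[O:7][C:9][CH2:5]F`

A methoxy group sits on the divalent carbon C9 and a fluorine on the neighbouring carbon C5 in the reaction `C[O:7][C:9][CH2:5]F>>C[O:7]/[CH:9]=[CH:5]/F`. The step drawn here, read from left to right, is a 1,2-shift of hydrogen in a singlet carbene. The reactant `C[O:7][C:9][CH2:5]F` is a carbene: C9 carries two bonds, one to O7 of the methoxy group and one to C5, and it bears no hydrogen. C5 is a saturated carbon with four neighbours: C9, the fluorine, H5 and a second hydrogen. The product `C[O:7]/[CH:9]=[CH:5]/F` is an alkene with the methoxy group on one carbon and the fluorine on the other, and each alkene carbon bears one hydrogen; as drawn, the two groups stand trans across the double bond. The new bond on the product side is H5-C9, and the bond that is gone is H5-C5: H5 passes from C5 to C9. C5-C9 rises to a double bond. The energies are electronic, in the gas phase; by reaction energy is meant the difference between the reactant and the product, each at its lowest located minimum; both levels are run on one set of geometries, from B3LYP-D3(BJ)/def2-SVP. At B3LYP-D3(BJ)/def2-SVP this step's reaction energy is -45.9 kcal/mol; at ωB97M-V/def2-TZVP it is -43.0 kcal/mol; that is a shift of +2.9 kcal/mol. Over 117 counted steps of this class, the shift has its median at +3.7 kcal/mol; +2.6 kcal/mol to +5.4 kcal/mol holds eight of ten; this step is among those counted and lies inside that span. For a further step of this class, the class's rule gives its reaction energy at ωB97M-V/def2-TZVP as the one at B3LYP-D3(BJ)/def2-SVP plus 3.7 kcal/mol, give or take 1.7 kcal/mol (how far the span above reaches from its median); the margin is on the shift between the two levels alone, not on how accurate either level is. This step by the rule: -45.9 kcal/mol plus 3.7 kcal/mol comes to -42.2 kcal/mol; at ωB97M-V/def2-TZVP the calculation gives -43.0 kcal/mol, 0.8 kcal/mol away, inside the margin.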